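`C[C:3]1(C)[C:4](=O)[O:2][C@@H:6]1CC#N>>C[C:3](C)=[CH:6]CC#N.O=[C:4]=[O:2]`

`C[C:3]1(C)[C:4](=O)[O:2][C@@H:6]1c1ccoc1>>C[C:3](C)=[CH:6]c1ccoc1.O=[C:4]=[O:2]`

Each of the two reactions drawn here, read from left to right, is a loss of carbon dioxide from a beta-lactone ([2+2] cycloreversion to an alkene).

Same in both reactions: the beta-lactone core, a four-membered ring of three carbons and one oxygen, and every bond change in that core. Round the ring: C3 carries two methyl groups, C4 is the carbonyl carbon, O2 is the ring oxygen, and C6 carries one hydrogen and the varied group and is bonded back to C3. Two ring bonds break, C3-C4 and C6-O2, and no bond forms between atoms that were apart. The two ring bonds that remain each change character: C3-C6 rises to a double bond, and O2-C4 rises to a double bond. The one change between the reactions is the group on C6. The cyanomethyl member has a methylene there, with the cyano group on that methylene. The 3-furyl member has a furan ring there, joined through a ring carbon that is not bonded to the furan oxygen. In both, the group sits directly on a reacting atom, one that loses its bond to O2. Each reaction gives two molecules: carbon dioxide, made of C4, O2 and the carbonyl oxygen, and an alkene with C3 and C6 as its double-bond carbons, the two methyl groups on C3, and one hydrogen and the varied group on C6.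

For either member a barrier is the height above the reactant at its lowest located minimum; the numbers compared are electronic energies at B3LYP-D3(BJ)/def2-SVP; both media are asked on one set of geometries, optimised in the gas phase; a gap is called only where it is larger than 1.0 kcal/mol.

In the gas phase, the cyanomethyl member has a barrier of 40.6 kcal/mol and the 3-furyl member one of 32.6 kcal/mol; the 3-furyl member's is the lower by 8.0 kcal/mol.

In a conductor-like polarizable continuum model of toluene one finds a barrier of 39.8 kcal/mol for the cyanomethyl member and of 29.4 kcal/mol for the 3-furyl member; between the two lies a gap of 10.4 kcal/mol, the 3-furyl member being the lower.

The barriers move by -0.8 kcal/mol for the cyanomethyl member and by -3.2 kcal/mol for the 3-furyl member between the gas phase and the conductor-like model of toluene; the gap, the 3-furyl member's barrier less the cyanomethyl member's, goes from -8.0 kcal/mol to -10.4 kcal/mol: a move of 2.4 kcal/mol.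

Taking the counted pairs of the class together, 196 pairs of 106 reactions, the median size of a barrier's move is 2.2 kcal/mol, that of a gap's move 0.8 kcal/mol; 1.6 kcal/mol or less holds for eight of ten gaps; of the 151 pairs whose gap is called in the gas phase, the order is kept in the conductor-like model of toluene by 145, turned round by none and too close to call for 6; the count holds this pair too.

With a further pair of the class in view, take the gap in the gas phase as the estimate of the gap in the conductor-like model of toluene, usually to within 1.6 kcal/mol; the barriers themselves move at least twice as far: 2.2 kcal/mol in the median against 0.8 kcal/mol; these numbers leave aside how near the continuum model comes to the truth.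

For this pair the gap's move is 2.4 kcal/mol: beyond the 1.6 kcal/mol of eight in ten; the order of the two holds, with the 3-furyl member the lower in the gas phase as in the conductor-like model of toluene.

How often such an estimate holds was counted on some computed cases of the class; for further cases it may hold less often.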